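The forecaster could see the drawn structures, the bonds that change, the level and the medium, but it could see no number of the calculation.

The step as drawn is `C(C(CC[C@@H]1[C@@]([CH2:8][C@@H:4]([C@H]2[C@]1(CCC[C@]2(C)CO)C)[O:6][C:1](=[O:3])C)(C)O)=C)=C>>C[C@]1(CO)CCC[C@@]2([C@@H]1[CH:4]=[CH:8][C@](O)([C@H]2CCC(=C)C=C)C)C.[OH:3][C:1](C)=[O:6]`. As drawn, the step is a loss of acetic acid from an acetate.

The acetate sits on C4 through O6, and its carbonyl carbon C1 carries O3 as the double-bonded oxygen. C8 is the ring carbon next to C4, and it bears H8. The other ring neighbour of C8 bears a methyl group and a hydroxyl group. In the products O3-H8 has formed, and C4-O6 and C8-H8 are broken. Between the two sides, C4-C8 turns into a double bond, O6-C1 becomes double, and C1-O3 falls to a single bond.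

What should the transition state look like? The forecaster pictured O3 reaching over to take H8 from C8. It expected C4-O6 to break in the same act. It thought the carbon-oxygen cleavage would run in front of the proton transfer. It reasoned that C4 would gain cationic character and that the acetate would gain anionic character. The forecaster argued that a secondary carbon should bear that charge moderately well. It concluded that C4-O6 should be strongly stretched. It expected H8 to stand slightly nearer O3 than C8.

How high should the step be? The forecaster judged the barrier from what secondary acetates need in the gas phase. It thought the free energy would change this little. It expected the flattening of C4 to help slightly.

Now the calculation. Gas-phase free energy (1 atm, 298 K, low modes after Grimme) is meant, measured from the minimum at the start of the path. Both energies and geometries were produced by a neural network potential, OrbMol v2. The potential mimics ωB97M-V with def2-TZVPD. Electronic energies were corrected by a small network trained on like steps at the potential's target DFT level.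

The step comes with a reaction energy of 5.3 kcal/mol from the first minimum to the last, with the products still together as one complex. For the climb itself, the calculation yields an activation barrier of 43.1 kcal/mol. The blind forecast of 42.0 kcal/mol for the barrier lies 1.1 kcal/mol under the calculated value. The barrier comes from a single initial conformer.

How far has each bond changed at the transition state? Bond orders are of Wiberg's kind, by GFN2-xTB. Around C1, the saddle point shows a C1-O3 bond order of 1.42 at the saddle and an O6-C1 bond order of 1.49. The ring bond between the two reacting carbons has a C4-C8 bond order of 1.34.

The bond to the ester oxygen is the next question. At the saddle point C4-O6 shows a C4-O6 bond order of 0.20. The optimised structures give C4-O6 measuring 1.45 Å at the reactant end and a C4-O6 distance of 2.21 Å at the transition state. The forecast of 2.20 Å for C4-O6 is 0.01 Å shorter than the calculated value.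

What of the hydrogen on the ring? The transition state has a C8-H8 bond order of 0.56. C8-H8 comes with a C8-H8 separation of 1.09 Å at the path's start and a C8-H8 distance of 1.23 Å at the transition state.

The remaining question is the bond that forms, O3-H8. The acid among the products carries an O3-H8 distance of 0.98 Å in the path's last minimum. The saddle point carries an O3-H8 bond order of 0.24 in the transition state and an O3-H8 distance of 1.46 Å at the transition state. The guess of 1.27 Å for O3-H8 is 0.19 Å shorter than the calculated value. H8 stands nearer C8 at the transition state, so the expectation that it would be slightly nearer O3 did not hold. The thermal terms come from the potential without the correction.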